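Notes to self on one step: `CO[C:6]1=[CH:7][C@@H:3]2[C:10](=O)[O:5][C@H:1]1[CH:11]=[C:8]2C(F)(F)F>>O=[C:10]=[O:5].CO[c:6]1[cH:1][cH:11][c:8](C(F)(F)F)[cH:3][cH:7]1`.

The forecaster's first thought on seeing the structures was that a bicyclic lactone would shed carbon dioxide and leave a benzene ring behind. The step drawn here, read from left to right, is a retro-Diels-Alder loss of carbon dioxide from the bicyclic adduct of a 2-pyrone and an alkyne.

Reading the drawing first. The six-membered carbon ring carries two double bonds. C6 and C7 share one of them, and C8 and C11 share the other. C6 holds the methoxy group and C8 holds the trifluoromethyl group. The bridge runs from C3 through the carbonyl carbon C10 and the oxygen O5 to C1. Two bonds break as drawn, C3-C10 and C1-O5, and the bridge leaves as carbon dioxide.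

Now the forecast, which had only these structures and the list of changing bonds to go on. The forecaster reasoned that the step should be strongly exothermic because the products would be very stable carbon dioxide and a benzene ring. The forecaster concluded that the transition state should lie early on the path. Both breaking bonds should then be stretched only moderately. The forecaster pictured the departing carbon dioxide as still bent at that point. It also pictured the six-membered ring as still out of plane. The forecaster reasoned that the carbon-carbon bond should be the stronger and stiffer of the two. The carbon-oxygen bond was thought to be the weaker and more polarizable one. At the transition state, C1-O5 should be a little shorter than C3-C10 in absolute length. The forecaster reasoned that its estimate of the barrier should rest on two things: the strong driving force and the relatively weak carbon-oxygen bond.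

Now for the calculated path. Unless something else is named, an energy here is an electronic energy with zero-point energy at PBE0-D3(BJ)/def2-SVP on geometries from B3LYP-D3(BJ)/def2-SVP in the gas phase, and a barrier is counted from the minimum at the reactant end of the path. Along the path the bonds change in one stage. The saddle point on that path has a single imaginary frequency of 614i cm-1.

Next, the energy. The path crosses a barrier in electronic energy with zero-point energy above the minimum at the reactant end of the path at PBE0-D3(BJ)/def2-SVP//B3LYP-D3(BJ)/def2-SVP in the gas phase that comes to 19.5 kcal/mol. The blind forecast of 27.0 kcal/mol for the barrier in electronic energy with zero-point energy above the minimum at the reactant end of the path at PBE0-D3(BJ)/def2-SVP//B3LYP-D3(BJ)/def2-SVP in the gas phase came out 7.5 kcal/mol too high. From end to end, the calculation has a reaction energy in electronic energy with zero-point energy between the minima at the two ends of the path at PBE0-D3(BJ)/def2-SVP//B3LYP-D3(BJ)/def2-SVP in the gas phase that comes to -46.9 kcal/mol.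

Now the two breaking bonds, carbon-carbon bond first. The optimised structures have C3-C10 measuring 1.55 Å at the reactant end of the path and C3-C10 measuring 1.76 Å at the transition state. The forecast of 2.15 Å for C3-C10 came out 0.39 Å too long. On the oxygen side of the bridge, the same pair of structures has C1-O5 measuring 1.46 Å at the reactant end of the path and C1-O5 measuring 1.93 Å at the transition state. The forecast of 2.05 Å for C1-O5 came out 0.12 Å too long, which counts as a hit. The guess that C1-O5 would be shorter than C3-C10 at the transition state did not hold.

Lengths alone leave open how far each bond has come, so bond orders are the next thing to look at. Here bond orders are Wiberg bond orders in the IAO basis and charges are IAO charges, at B3LYP-D3(BJ)/def2-SVP. The bond order of C1-O5 at the transition state, 0.45, is smaller than that of C3-C10, 0.64. In terms of progress, C3-C10 has covered 30% of the way to its product bond order at the transition state, and C1-O5 has covered 50% of the way to its product bond order. At the transition state, C3-C10 is less advanced than C1-O5.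

The rest of the molecule is worth a note too. In the ring, the bonds drawn double appear as C8-C11 with a bond order of 1.65 at the transition state and C7-C6 with a bond order of 1.60. On the C3 side the ring has C3-C8 with a bond order of 1.10 and C3-C7 with a bond order of 1.09. On the C1 side it has C11-C1 with a bond order of 1.19 and C1-C6 with a bond order of 1.12. The departing unit has O5-C10 with a bond order of 1.40.

Last question: where on the path does the saddle point sit? On average the two breaking bonds stand at 40% of their change in bond order, with a synchronicity of 0.74 at the transition state. The blind forecast that the transition state would be early holds: the transition state is early.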